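`C[C@@H:1]([C:2](=[O:3])[NH:8][c:6]1cc2oc(-c3ccncc3)nc2c[cH:7]1)[O:4]c1cccc(Cl)c1Cl`

The bond C2-N8 is the part that moves in this molecule: `C[C@@H:1]([C:2](=[O:3])[NH:8][c:6]1cc2oc(-c3ccncc3)nc2c[cH:7]1)[O:4]c1cccc(Cl)c1Cl`. What happens here is a rotation about the carbon-nitrogen bond of an N-aryl amide. C2 bears O3 and the branched carbon C1, which holds a methyl group and, through ether oxygen O4, a chlorinated phenoxy group; N8 bears H8 and, at C6, a benzoxazole ring system that carries a pyridyl group. A neural network potential, OrbMol v2, did the calculation.

Seen blind, the axis looked like an amide bond whose turning must break the donation of the N8 lone pair into the carbonyl. The aryl group on N8 already draws on that lone pair, which argued for a barrier a little below that of a simple alkyl amide, while the electron-withdrawing aryloxy group on C1 pushed slightly the other way. The forecaster took the start as the usual anilide with the ring on the side of O3, where H8 points toward ether oxygen O4 and the hydrogen on C7 can touch O3. Moving the ring to the side of the branched C1 seemed to lose the contact to O4, force the ring out of conjugation and add crowding against the methyl and aryloxy groups, with H8 beside O3 offering nothing in return, so the end was judged clearly uphill. At the saddle the forecaster pictured N8 pyramidalizing and its lone pair leaving the carbonyl, stretching C2-N8 toward a single bond, with retained conjugation into the ring limiting the stretch.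

The zero is the start, the scale gas-phase electronic energy, where nothing else is named. The calculation gives a barrier of 16.5 kcal/mol in electronic energy. Only one starting conformer was followed. Thermal corrections yield a free energy barrier of 16.7 kcal/mol (298 K, Grimme). The guess for the barrier, 17.0 kcal/mol, lay 0.5 kcal/mol too high. The second minimum sits 2.0 kcal/mol above the first in electronic energy. The forecast of 4.5 kcal/mol for end minus start was 2.5 kcal/mol too high. The profile also carries 14.5 kcal/mol in electronic energy for the reverse step. The free energy of the step comes to 3.1 kcal/mol.

The geometry runs as follows. The side of O3 is held by C6 in the starting form and by H8 in the final form. In the starting form the dihedral angle O3-C2-N8-H8 is about 180°, at the top of the barrier 99°, in the final form about -5°. At the top of the barrier the dihedral angle O3-C2-N8-C6 comes to -122°; it is about -5° in the starting form and about -175° in the final form. At the top of the barrier C6 and H8 straddle the carbonyl plane and lean away from O3. Only one of the two ways over the top was computed. C2-N8 moves from 1.36 Å through 1.43 Å at the top of the barrier to 1.36 Å. On the axis at the saddle point the forecaster said 1.44 Å, which is 0.01 Å too long. At the top of the barrier C2-C1 comes to 1.54 Å; it is 1.53 Å in the starting form and 1.54 Å in the final form. The sum of the three bond angles at N8 goes from 360° in the starting form to about 345° at the top of the barrier and to 360° in the final form. The distance H8···O4 is 2.2 Å in the starting form, 3.3 Å at the top of the barrier and 3.9 Å in the final form. N8-C6 turns as well on the way. The twist about N8-C6 (zero when flat) is about 15° in the starting form, about 55° at the top of the barrier and about 85° in the final form. The potential was trained on ωB97M-V/def2-TZVPD.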